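On seeing `[O-:2][C@:10](OCC(F)(F)F)([NH2+:3]CCC)CONC(C[C@H](N)C[C@H](CN)O)=O.c1ccc[nH:11][c:9]1=[O:4]>>C([C@H](CN)O)[C@H](CC(NOC[C@@:10]([NH:3]CCC)([OH:2])OCC(F)(F)F)=O)N.c1[n:11][c:9](ccc1)[OH:4]` the forecaster thought of the pyridone as a shuttle working on both charged sites of the substrate. In kind, the step is a proton relay via 2-pyridone which converts a zwitterionic tetrahedral adduct into the neutral form.

Reading the drawing for myself: C10 carries N3, O2, the trifluoroethoxy group and a methylene carbon bearing the rest of the chain. N3 has the positive charge and bears a propyl group and H3, and O2 has the negative charge. The pyridone is a six-membered ring. In it N11 holds H11 and C9 holds O4. On the product side O2 carries the former H11 and N3 has lost H3, while O4 carries the former H3 and N11 has lost H11. So O2-H11 and H3-O4 form, and N3-H3 and N11-H11 break.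

The forecaster reasoned that charge separation across a single carbon would be very costly in the gas phase. It thought the substrate should be a high-lying species, and collapse to neutral products should be strongly downhill. The forecaster argued that the alkoxide oxygen O2 should remain far more basic than the ring nitrogen of the pyridone, even with the trifluoroethoxy group tempering it a little. It expected N3 to act as a strong acid toward O4, particularly once the ring carried negative charge. The forecaster expected the cyclic arrangement to be preorganised among the reactants. It reasoned that the main costs would be slight tightening of that ring and some loss of pyridone ring character. The forecaster assumed that zero-point and thermal effects should shrink the barrier further, since the proton stretches should soften at the transition state.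

The forecaster pictured a concerted but asynchronous transfer. It expected O2 to pull H11 first, because the greatest driving force should lie there. That should leave O2-H11 well formed at the transition state but longer than a normal hydroxyl bond. H3 should stay mostly on N3, and H3-O4 should remain a strong contact only beginning to bond.

Time for the calculation. OrbMol v2 (a neural network potential) produced the coordinates and energies. Barriers count from the reactant-side minimum, as gas-phase free energy (1 atm, 298 K, Grimme's treatment of low modes); at the reactant end the molecules form one complex.

How high is the step? The calculation gives a 2.4 kcal/mol barrier. The blind forecast of 2.0 kcal/mol for the barrier was 0.4 kcal/mol too low. Across the step as drawn there is a -2.6 kcal/mol reaction energy between the two end minima, where the products remain together as one complex. At this level, and between these minima, the step is less downhill than the forecaster expected. The start is one located arrangement of the partners, in one conformer, which need not be the lowest.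

Next, the geometry. The reactant has N3-H3 measuring 1.05 Å at the path's reactant end and an N11-H11 distance of 1.05 Å in the path's first minimum. N3-H3 at the saddle point, 1.20 Å, is shorter than N11-H11, 1.29 Å. Wiberg bond orders were computed with GFN2-xTB. For those two bonds the computed structure shows an N3-H3 bond order of 0.53 at the saddle and an N11-H11 bond order of 0.42. The oxygen side shows an O2-H11 bond order of 0.44 and an H3-O4 bond order of 0.35. Among the heavy atoms the same structure has a C10-O2 bond order of 1.13 and an O4-C9 bond order of 1.34.

Now the two oxygen distances, beginning with the product, which has an O2-H11 distance of 0.99 Å at the path's product end and an H3-O4 distance of 1.00 Å at the path's end. The calculation gives an O2-H11 distance of 1.19 Å at the saddle point. The forecast of 1.20 Å for O2-H11 came out 0.01 Å too long. On the other side of the relay comes an H3-O4 distance of 1.30 Å at the transition state. The guess of 1.50 Å for H3-O4 came out 0.20 Å too long. The potential imitates ωB97M-V/def2-TZVPD. To match DFT on like steps, the energy of the saddle point was lowered by three tenths of a kcal/mol.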